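Let me start where the forecaster stood. It could see the structures and the bonds that change; it could see no number of the calculation. I write the step down: `c1(cnc2n([c:3]1[O-:1])nc(n2)SCc1ccccc1)C(=O)OCC.[CH3:6][Cl:2]>>c12ncc(C(OCC)=O)[c:3](n1nc(n2)SCc1ccccc1)[O:1][CH3:6].[Cl-:2]`. In kind, the step is a displacement of halide from an alkyl halide by an aryloxide. Now I read the drawing. O1 carries the formal negative charge and sits on C3 of the fused ring system. The ester group stands on the ring carbon next to C3. C6 is the methyl carbon and bears Cl2. O1-C6 forms and C6-Cl2 breaks. That much is fixed.

The forecaster reasoned that the charge on O1 would spread through C3 into the ring system and reach the ester group. It thought the anion would be a weak base, much weaker than a simple phenoxide. The forecaster argued that charge would have to be localised onto O1 during attack. It reasoned that the attraction between the two partners would have to be given up at the barrier. The forecaster expected a barrier above that of a phenoxide. It expected little driving force, since chloride should be a well-stabilised anion, but that reasoning is mistaken: a well-stabilised leaving group adds to the driving force. The forecaster judged that a weak nucleophile and little driving force would make the transition state fairly late. It expected C6-Cl2 to be clearly stretched and O1-C6 to be fairly short. The forecaster concluded with one figure for the barrier and one for each of these two lengths.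

Now the calculation. OrbMol v2 (a neural network potential) provided geometries and energies. Gas-phase free energy (298 K, 1 atm, Grimme's treatment of low modes) is meant, counted from the partners' complex, unless said otherwise. How high is the climb? This step has a barrier that comes to 28.7 kcal/mol. The blind forecast of 26.0 kcal/mol for the barrier lies 2.7 kcal/mol under the calculated value. The path was followed from a single starting conformer.

Next, the saddle point itself. The charges and the Wiberg bond orders are from GFN2-xTB. The saddle point has O1-C6-Cl2 at 176° at the saddle point. I check the two partners. The substrate has given up charge at the transition state, and the chloromethane has taken up charge at the transition state. I turn to C3-O1, the bond from the ring to the oxygen. The calculation yields a bond order of 1.34 for C3-O1 at the saddle.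

The carbon-chlorine bond comes up now. I get C6-Cl2 measuring 1.80 Å at the reactant end and C6-Cl2 measuring 2.45 Å at the transition state. The guess of 2.18 Å for C6-Cl2 is 0.27 Å shorter than the calculated value. That bond carries a bond order of 0.35 for C6-Cl2.

Now O1-C6. The saddle point shows a bond order of 0.48 for O1-C6. For the lengths I find O1-C6 of length 1.48 Å at the product end of the path and O1-C6 measuring 1.82 Å in the transition structure. The guess of 1.95 Å for O1-C6 is 0.13 Å longer than the calculated value. The potential was trained to match ωB97M-V with def2-TZVPD.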